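A: The bonds to make and break, in the step as drawn: `c1([C@@H]2N[C@@H](CO)[C@H](O)[C@H]2O)ccc(c(OC[CH:8]=[CH2:6])[c:1]1)OC>>C([C@@H]1N[C@H]([C@@H]([C@H]1O)O)c1[c:1]2[C@H:8](COc2c(cc1)OC)[CH2:6])O`. C8-C1 forms. C6-C8 drops to a single bond.

B: What sits on those atoms?

A: C1 is the ring carbon with the open valence. One neighbour of C1 carries the five-membered nitrogen ring, with its two hydroxyl groups and its hydroxymethyl group. The other neighbour carries the oxygen of the allyl group, and the next ring carbon along carries the methoxy group. C8 is the inner alkene carbon, joined to the methylene group on that oxygen. C6 is the methylene end of the alkene.

B: And in the product?

A: C6 is now the carbon with the open valence, and C1 and C8 are bonded. In kind, the step is an attack of an aryl radical on an allyl group that makes a five-membered ring.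

B: How long is the forming bond at the transition state? And how much has the alkene bond stretched there?

A: The optimised transition state has C8-C1 at 2.33 Å in the transition structure and C6-C8 measuring 1.34 Å in the transition structure. Beside these stand C6-C8 measuring 1.32 Å at the path's start, C8-C1 measuring 1.52 Å at the product end and C6-C8 measuring 1.48 Å at the product end.

B: Now the energies. How high is the climb?

A: For all of them, barriers start from the minimum at the start of the path, in gas-phase electronic energy. Both energies and geometries were taken from a neural network potential, OrbMol v2. The calculation yields a barrier of 1.9 kcal/mol. The path was followed from one initial conformer.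

B: And where does the step finish?

A: It comes out with a reaction energy of -34.8 kcal/mol, from the first minimum to the last. The potential was built to copy ωB97M-V/def2-TZVPD.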